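Structures first. Here is the step as drawn: `C/[N+:9]([CH2-:4])=[CH:3]/c1ccc(F)cc1.FC[C:7]#[CH:2]>>C[N:9]1[CH2:4][C:7](CF)=[CH:2][C@H:3]1c1ccc(F)cc1`. I read the left side. C3 carries the fluorinated phenyl ring and one hydrogen. C3 is double-bonded to N9. N9 carries a methyl group and is bonded to C4 as well. C4 is a methylene end with two hydrogens and the formal negative charge. N9 holds the formal positive charge. Now the other partner. C2 is the terminal alkyne carbon and bears a hydrogen. C7 is the inner alkyne carbon and carries the fluoromethyl group.

The step drawn here, read from left to right, is a 1,3-dipolar cycloaddition of an azomethine ylide to an alkyne.

I read the right side next. C3 is now joined to C2, and C4 is joined to C7. So two bonds form: C3-C2 and C4-C7. The new ring holds five atoms: N9, C3, C2, C7 and C4. C3-N9 drops to a single bond. C2-C7 is drawn triple on the left and double on the right. The methyl group stays on N9. The fluoromethyl group stays on C7. The phenyl ring stays on C3, with its fluorine. C3 is drawn with a defined configuration. The product is drawn with no formal charges.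

That settles what the drawings can tell me. The rest needs numbers, so I fix the terms. What follows is electronic energy at B3LYP-D3(BJ)/def2-SVP in the gas phase, with each barrier counted from the complex of the two partners, wherever nothing else is named. Also, by bond order is meant the Wiberg bond order in the IAO basis.

Now I take the atoms of the new bonds, C3 with C2 and C4 with C7. 2% into the stretch of the path in which the bonds change, the electronic energy at B3LYP-D3(BJ)/def2-SVP in the gas phase stands at 2.0 kcal/mol above the complex of the two partners; C3-C2 is 2.71 Å long (bond order 0.08), C4-C7 is 2.77 Å long (0.07).

How high is the barrier? The calculation gives a 3.7 kcal/mol barrier at B3LYP-D3(BJ)/def2-SVP in the gas phase, in electronic energy, above the complex of the two partners. Beside it stands a 4.1 kcal/mol barrier at ωB97M-V/def2-TZVP//B3LYP-D3(BJ)/def2-SVP in the gas phase, in electronic energy, above the complex of the two partners.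

Where does the transition state lie? In the calculation, the transition state lies at 26% of the stretch of the path in which the bonds change.

How far have the two forming bonds come there? Early or late is judged here by the bond orders: on average the two forming bonds have come 19% of their way at the transition state (early under 40%, late over 60%), which makes it early; the place on the way, in per cent of the stretch, is a second measure.

Do C3-C2 and C4-C7 change together, or one after the other? Along the path C3-C2 and C4-C7 change together. The path has a single stage.

I turn back to C3 and C2, then to C4 and C7. 98% into the stretch of the path in which the bonds change, the electronic energy at B3LYP-D3(BJ)/def2-SVP in the gas phase stands at 56.7 kcal/mol below the complex of the two partners; C3-C2 is 1.62 Å long (bond order 0.94), C4-C7 is 1.57 Å long (0.95). The path goes on beyond the point at 98% of that stretch: the energy there is still 21.3 kcal/mol above the minimum at the product end of the path. The whole step comes to a -78.0 kcal/mol reaction energy at B3LYP-D3(BJ)/def2-SVP in the gas phase, in electronic energy, between the minima at the two ends of the path.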